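Start with the bonds in `C[C:8](/[CH:2]=[CH:7]\[CH:10]=[C:6](\C#N)[CH:4]=[CH2:5])=[CH2:9]>>C/[C:8]1=[CH:2]/[CH:7]=[CH:10]\[C:6](C#N)=[CH:4]/[CH2:5][CH2:9]1`: C5-C9 has to be made, joining the two methylene ends of the chain, and no bond breaks outright. Along the chain the double bonds shift. C5-C4, C6-C10, C7-C2 and C8-C9 each drop to a single bond, while C4-C6, C10-C7 and C2-C8 each rise to a double bond. The drawn product is a ring of eight carbon atoms. Two groups sit on the chain: a methyl group on C8 and a cyano group on C6. C8 is bonded to C9, one of the closing atoms, and C6 is bonded to C4, the neighbour of the other closing atom, C5.

As drawn, from left to right, this step is an 8 pi electrocyclic ring closure of an octatetraene. The barrier is counted from the lowest conformer of the tetraene; the reactant end of the computed path is a coiled form of the chain that lies above that conformer, so the small height over that end is not the barrier of the reaction.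

For the bonding, the bond orders are of Wiberg's kind, in the IAO basis and the charges are IAO charges, at B3LYP-D3(BJ)/def2-SVP. How much of C5-C9 is there at the top of the path? Do the double bonds along the chain shift evenly, or do some run ahead of others? And does either methylene end hand charge to the other as the two meet?

The optimised transition state has C5-C9 measuring 2.36 Å at the transition state, set beside C5-C9 measuring 1.53 Å at the product end of the path. Next comes a C5-C9 bond order of 0.28 at the transition state, and C5-C9 has covered 23% of the way to its product bond order. Of the bonds drawn double in the reactant, the outer pair next to the closing ends shows a C5-C4 bond order of 1.58 and a C8-C9 bond order of 1.54. The inner pair shows a C6-C10 bond order of 1.43 and a C7-C2 bond order of 1.51. The three bonds lying between those four show a C4-C6 bond order of 1.26, a C10-C7 bond order of 1.35 and a C2-C8 bond order of 1.29. On the question of charge, the calculation places a charge of -0.25 e on C5 at the reactant end of the path beside a charge of -0.24 e on C5 at the transition state. The other end has a charge of -0.26 e on C9 at the reactant end of the path beside a charge of -0.24 e on C9 at the transition state. This is an early transition state.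

How high is the climb to that point, and where does the step end? For the energies, the level is ωB97M-V/def2-TZVP//B3LYP-D3(BJ)/def2-SVP in the gas phase, the energies are given in enthalpy and a barrier is counted from the reactant at its lowest located minimum, unless something else is named. The climb comes out as a 13.6 kcal/mol barrier at ωB97M-V/def2-TZVP//B3LYP-D3(BJ)/def2-SVP in the gas phase, in enthalpy, above the reactant at its lowest located minimum. The step closes its ring with a -16.5 kcal/mol reaction energy at ωB97M-V/def2-TZVP//B3LYP-D3(BJ)/def2-SVP in the gas phase, in enthalpy, between the reactant and the product, each at its lowest located minimum.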